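`C[Si](C)(C)[C@H:1]1[CH:5]=[CH:3][O:8]1>>C[Si](C)(C)/[CH:1]=[CH:5]/[CH:3]=[O:8]`

`c1coc([C@@H:1]2[CH:5]=[CH:3][O:8]2)n1>>c1coc(/[CH:1]=[CH:5]/[CH:3]=[O:8])n1`

As drawn, from left to right, either reaction is a four-electron ring opening of a 2H-oxete.

Same in the trimethylsilyl member and the oxazol-2-yl member: the reactant is a four-membered ring holding one oxygen and one carbon-carbon double bond. Round the ring the atoms run C1, C5, C3, O8, and O8 is bonded back to C1; the ring double bond is C3-C5, and C1 is the saturated carbon, carrying one hydrogen and the group. In each reaction O8-C1 breaks and the ring opens. No bond forms between atoms that were unbonded. O8-C3 rises to a double bond, C5-C1 rises to a double bond, and C3-C5 drops to a single bond. The group that is changed sits directly on C1, an end of the bond that breaks: a trimethylsilyl group, attached through silicon, in the trimethylsilyl member, and an oxazol-2-yl group, attached through the ring carbon between its oxygen and nitrogen, in the oxazol-2-yl member. Each product is an open-chain aldehyde, with C3 as the carbonyl carbon, O8 as its oxygen, and the group on C1 at the other end of a trans alkene.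

All barriers here are electronic energies from one level, B3LYP-D3(BJ)/def2-SVP; the two barriers have the same kind of zero: the reactant at its lowest located minimum; two barriers that lie 1.0 kcal/mol or less apart count as too close to call; both media use one set of geometries, optimised in the gas phase. In the gas phase one finds a barrier of 25.4 kcal/mol for the trimethylsilyl member and of 18.0 kcal/mol for the oxazol-2-yl member; the gap is 7.4 kcal/mol, and the lower barrier is the oxazol-2-yl member's. The barriers in a conductor-like polarizable continuum model of acetonitrile are 24.1 kcal/mol for the trimethylsilyl member and 16.5 kcal/mol for the oxazol-2-yl member; the oxazol-2-yl member's is the lower by 7.6 kcal/mol. Between the gas phase and the conductor-like model of acetonitrile the two barriers move by -1.3 kcal/mol (the trimethylsilyl member) and -1.5 kcal/mol (the oxazol-2-yl member); the gap, the oxazol-2-yl member's barrier less the trimethylsilyl member's, goes from -7.4 kcal/mol to -7.6 kcal/mol: a move of 0.2 kcal/mol. Across 368 counted pairs of 264 reactions in this class, a barrier's move has a median size of 1.8 kcal/mol, a gap's move one of 0.4 kcal/mol, and eight of ten gaps move by no more than 0.9 kcal/mol; where the gap is called in the gas phase, in 296 pairs, the order holds in the conductor-like model of acetonitrile in 287, turns in none and is too close to call in 9; this pair is one of those counted. If a further pair of this class is in question, what the gap is in the gas phase serves as the estimate in the conductor-like model of acetonitrile, and eight of ten stay within 0.9 kcal/mol of that; a barrier by itself moves by 1.8 kcal/mol in the median, at least twice as far as a gap (0.4 kcal/mol); how true the continuum model is lies outside these numbers. Worked on this pair: a move of 0.2 kcal/mol, within the allowance of 0.9 kcal/mol; and the order stands: the lower barrier is the oxazol-2-yl member's in the gas phase and in the conductor-like model of acetonitrile.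

How often such an estimate holds was counted on some computed cases of the class; for further cases it may hold less often.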